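We start at the reactant end of the path, with two separate molecules on the board. On the left stands the fluoroketene `O=[C:8]=[CH:1]F`. Its central carbon, C8, holds a terminal oxygen by a double bond and is doubly bonded to C1 as well, and C1 carries the fluorine and a hydrogen. On the right stands the aldehyde `[O:4]=[CH:5]c1cccs1`. Here C5 is the carbonyl carbon, bearing the thiophene ring and a hydrogen, and O4 is the carbonyl oxygen.

At the other end of the arrow we draw `O=[C:8]1[O:4][C@H:5](c2cccs2)[C@H:1]1F`, a lactone. Walk round its ring and we count four atoms. The members of that ring are C8, C1, C5 and O4. Two bonds form: C1-C5 joins the fluorine-bearing carbon to the aldehyde carbon, and C8-O4 joins the central carbon of the ketene to the aldehyde oxygen. In the same step C1-C8 drops to a single bond, and C5-O4 drops to a single bond. The fluorine stays on C1, the thiophene ring stays on C5, and the terminal oxygen stays on C8 as the carbonyl oxygen of the lactone.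

That leaves us with some open questions. Where on the path does the transition state lie? How high is it? Do C1-C5 and C8-O4 change together or one after the other? And does anything interrupt the path between the two partners and the ring?

To put numbers on the board we fix our conventions: the level is B3LYP-D3(BJ)/def2-SVP in the gas phase and the energies are given in electronic energy, unless something else is named; a barrier is counted from the complex of the two partners. By bond order is meant the Wiberg bond order in the IAO basis.

Our eyes go to the two pairs of atoms that end up bonded, C1 with C5 and C8 with O4: 2% into the stretch of the path in which the bonds change, the electronic energy at B3LYP-D3(BJ)/def2-SVP in the gas phase stands at 8.5 kcal/mol above the complex of the two partners; C1-C5 is 2.84 Å long (bond order 0.03), C8-O4 is 2.14 Å long (0.15).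

Now we move on to the top of the energy profile, the saddle point. The transition state lies at 22% of the stretch of the path in which the bonds change. Judged by how far the bond changes have come, the transition state is early.

Which of the two new bonds has come further there? We look at the same two pairs of atoms: 22% into the stretch of the path in which the bonds change, the electronic energy at B3LYP-D3(BJ)/def2-SVP in the gas phase stands at 12.4 kcal/mol above the complex of the two partners; C1-C5 is 2.64 Å long (bond order 0.15), C8-O4 is 1.72 Å long (0.48). At the transition state, C8-O4 is further along than C1-C5.

How high is this saddle point? The climb comes out as a barrier of 12.4 kcal/mol in electronic energy above the complex of the two partners at B3LYP-D3(BJ)/def2-SVP in the gas phase. Right beside it we write a barrier of 16.0 kcal/mol in electronic energy above the complex of the two partners at ωB97M-V/def2-TZVP//B3LYP-D3(BJ)/def2-SVP in the gas phase.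

Next on the board is the sequence of the two new bonds over the whole stretch. Along the path C1-C5 lags behind C8-O4. In numbers, C8-O4 is half changed at 25% of the stretch of the path in which the bonds change, and C1-C5 is half changed at 57% of that stretch.

Does the path pause anywhere on the way to the ring? The path has a single stage.

Then we turn to the product end of the path. The ring stands on the board here, with C1-C5 and C8-O4 as its new bonds: 98% into the stretch of the path in which the bonds change, the electronic energy at B3LYP-D3(BJ)/def2-SVP in the gas phase stands at 17.0 kcal/mol below the complex of the two partners; C1-C5 is 1.66 Å long (bond order 0.89), C8-O4 is 1.38 Å long (1.00).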